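On seeing `[n:5]1ccc(n2ccc(C#Cc3ccccc3)cc12)=O.C[CH2:6][Br:7]>>c1(C#Cc2ccn3c(cc[n+:5](c3c2)[CH2:6]C)=O)ccccc1.[Br-:7]`, the forecaster reasoned that two neutral molecules would become a cation and a bromide ion. What happens here is a displacement of halide from an alkyl halide by the ring nitrogen of a pyridine-type ring.

What has to be known about the attacking atom? The forecaster judged N5 to be an unusually good nucleophile for an aromatic nitrogen. It expected the neighbouring bridgehead nitrogen to push electron density toward N5. The forecaster reasoned that the resulting positive charge could spread across the fused bicycle. The forecaster thought that the phenylethynyl group would add polarizability. It expected the ring carbonyl to withdraw some density and to do little to oppose the attack.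

What, then, stands against the attack? The forecaster expected nothing to stabilize the growing separation of charge except the mutual attraction of the partners and the polarizability of the large ring system. It expected the extra methyl group of the bromoethane to add to the barrier. The fused ring beside N5 would add a little more. The attractive contact between the partners should offset part of the cost.

What would this mean for the two changing bonds at the saddle point? The forecaster expected C6-Br7 to be well stretched. It expected the forming N5-C6 bond to stay long.

Now the calculation: barriers start from the isolated molecules, as gas-phase electronic energy, if nothing else is said. Both energies and geometries were computed with OrbMol v2, which is a neural network potential.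

How high is the climb? The computed step has a barrier of 29.9 kcal/mol. The blind forecast of 22.0 kcal/mol for the barrier lies 7.9 kcal/mol under the calculated value. One initial conformer lies behind the barrier.

What is the angle at the central carbon, C6? The computation yields N5-C6-Br7 at 164° at the transition state.

How far has each bond changed? Wiberg bond orders and charges were taken from GFN2-xTB. The saddle point carries N5-C6 with a bond order of 0.42 at the saddle and C6-Br7 with a bond order of 0.45.

Where does charge stand between the two partners? The substrate has given up charge at the transition state, and the bromoethane has taken up charge at the saddle point.

Now the breaking bond. The optimised structures have a C6-Br7 separation of 1.96 Å at the start of the path and C6-Br7 at 2.56 Å at the transition state. The guess of 2.50 Å for C6-Br7 is 0.06 Å shorter than the calculated value.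

And the forming bond? The computed geometries give N5-C6 of length 1.49 Å in the path's last minimum and N5-C6 at 1.92 Å at the saddle point. The forecast of 2.03 Å for N5-C6 is 0.11 Å longer than the calculated value. The potential aims to copy ωB97M-V in def2-TZVPD.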